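`C[N:3]=[N+:5]=[N-:8].COc1cccc([C:2]#[CH:7])c1`

Here on the board is the ring of five atoms in which the bonds change: N3, N5, N8, C7, C2, and back to N3. The step as drawn is `C[N:3]=[N+:5]=[N-:8].COc1cccc([C:2]#[CH:7])c1>>COc1cccc(-[c:2]2[n:3](C)[n:5][n:8][cH:7]2)c1`. The step drawn here, read from left to right, is a 1,3-dipolar cycloaddition of an azide to an alkyne.

On the left we have a chain of three nitrogen atoms, N3, N5 and N8, with a methyl group on N3, a formal positive charge on N5 and a formal negative charge on N8. Beside it stands a carbon-carbon triple bond between C2 and C7: C2 carries the benzene ring, whose methoxy group sits meta to C2, and C7 carries a hydrogen. On the right the same five atoms form a ring, with the methyl group still on N3, the benzene ring still on C2 and the hydrogen still on C7. N3 and N8 are the two ends of the nitrogen chain, C2 and C7 the two ends of the triple bond. Joining end to end, N3-C2 and N8-C7 are the two new bonds. N5 stands between N3 and N8 and takes part in neither new bond. Every atom on the left reappears on the right.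

Before we ask anything of the path, we fix our terms: here the level is B3LYP-D3(BJ)/def2-SVP in the gas phase, energies are told in electronic energy and a barrier is measured from the complex of the two partners, save where something else is named. By bond order is meant the Wiberg bond order in the IAO basis, by charge the IAO charge.

Where on the path does the transition state lie? 29% of the stretch of the path in which the bonds change lies before the transition state. We put our pencils on the pairs N3-C2 and N8-C7, and at 29% of the stretch of the path in which the bonds change, the electronic energy at B3LYP-D3(BJ)/def2-SVP in the gas phase is 20.3 kcal/mol above the complex of the two partners, with N3-C2 at 2.24 Å (bond order 0.25), N8-C7 at 2.13 Å (0.33).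

How high is the barrier? The computed climb comes out as a barrier of 20.3 kcal/mol in electronic energy above the complex of the two partners at B3LYP-D3(BJ)/def2-SVP in the gas phase. Right beside it stands a barrier of 24.2 kcal/mol in electronic energy above the complex of the two partners at ωB97M-V/def2-TZVP//B3LYP-D3(BJ)/def2-SVP in the gas phase.

How far have the two new bonds come at the transition state? Early or late is judged here by the bond orders: on average the two forming bonds have come 22% of their way at the transition state (early under 40%, late over 60%), which makes it early; the place on the way, in per cent of the stretch, is a second measure. The path runs in one stage.

Next we return to N3-C2 and N8-C7 in the ring, and at 73% of the stretch of the path in which the bonds change, the electronic energy at B3LYP-D3(BJ)/def2-SVP in the gas phase is 17.7 kcal/mol below the complex of the two partners, with N3-C2 at 1.79 Å (bond order 0.82), N8-C7 at 1.58 Å (1.03). The point at 73% of that stretch is not the path's end: its energy stands 49.3 kcal/mol above the minimum at the product end of the path. The calculation gives a reaction energy that comes to -67.0 kcal/mol in electronic energy between the minima at the two ends of the path at B3LYP-D3(BJ)/def2-SVP in the gas phase.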